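In `COC(=O)[N-:9][N+:5](C)=[CH2:1].c1cc([C:8]#[CH:4])ccn1>>COC(=O)[N:9]1[N:5](C)[CH2:1][CH:4]=[C:8]1c1ccncc1`, the bonds that have to be made are C1-C4 and N9-C8. The step drawn here, read from left to right, is a 1,3-dipolar cycloaddition of an azomethine imine to an alkyne. The azomethine imine `COC(=O)[N-:9][N+:5](C)=[CH2:1]` is a chain of three atoms, C1, N5 and N9. C1 is a methylene end, doubly bonded to N5; N5 carries a formal positive charge and a methyl group; N9 carries a formal negative charge and a methoxycarbonyl group, attached through the carbonyl carbon. The alkyne `c1cc([C:8]#[CH:4])ccn1` is terminal: C4 bears one hydrogen, and C8 is bonded to a ring carbon of a pyridine, para to the ring nitrogen. The product `COC(=O)[N:9]1[C:8](c2ccncc2)=[CH:4][CH2:1][N:5]1C` is neutral and contains a five-membered ring with two adjacent nitrogen atoms. The ring atoms run N9, N5, C1, C4, C8, and C8 is bonded back to N9. The new bond C1-C4 joins the methylene carbon to the terminal alkyne carbon. The new bond N9-C8 joins the anionic nitrogen to the alkyne carbon that bears the pyridine ring. No bond breaks outright. C1-N5 drops to a single bond, and the formal charges on N5 and N9 are gone. C4-C8, a triple bond in the alkyne, becomes the double bond of the ring. N9 ends with bonds to N5, C8 and the carbonyl carbon. C8 ends as a ring carbon with no hydrogen, and C4 as a ring carbon with one. Both levels are run on one set of geometries, from B3LYP-D3(BJ)/def2-SVP; the comparison is of electronic energies in the gas phase; each reaction energy is taken between the separate, relaxed molecules of the two sides. At M06-2X/def2-TZVP this step's reaction energy is -61.7 kcal/mol; at ωB97M-V/def2-TZVP it is -66.0 kcal/mol; that is a shift of -4.3 kcal/mol. Within the class, over 137 counted steps, the median shift is -3.2 kcal/mol, with eight of ten between -4.0 kcal/mol and -2.5 kcal/mol; among those counted, this step lies under that span. As to a further step of the class, take 3.2 kcal/mol off its reaction energy at M06-2X/def2-TZVP to estimate the one at ωB97M-V/def2-TZVP, with a margin of 0.8 kcal/mol, that span's farthest reach from its median; the margin tells how well the one level can stand in for the other in this class, not how accurate either is. Worked on this step, -61.7 kcal/mol less 3.2 kcal/mol makes -64.9 kcal/mol; at ωB97M-V/def2-TZVP the calculation gives -66.0 kcal/mol, 1.1 kcal/mol away, outside the margin.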